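`[CH:3]#[N+:2][S-:5].CN(C)C(=O)[CH:4]=[C:8](C)C`

Two bonds have to form, C3-C4 and S5-C8, in the step drawn as `[CH:3]#[N+:2][S-:5].CN(C)C(=O)[CH:4]=[C:8](C)C>>CN(C)C(=O)[C@@H:4]1[CH:3]=[N:2][S:5][C:8]1(C)C`. On the left, C3 carries one hydrogen and is joined by a triple bond to N2, which carries S5. In the other partner, C4 and C8 are the two carbons of the double bond; C4 bears the dimethylamide group, and C8 bears two methyl groups. C4-C8 drops to a single bond, and C3-N2 is drawn as a double bond on the right. The product as drawn holds a five-membered ring. As drawn, from left to right, this step is a 1,3-dipolar cycloaddition of a nitrile sulfide to an alkene.

How high is the barrier of this step, from which starting point is it counted, and how far does its value depend on the method that supplies the energy? Where does the step end? Unless something else is named, an energy here is an electronic energy at ωB97M-V/def2-TZVP on geometries from B3LYP-D3(BJ)/def2-SVP in the gas phase, and a barrier is counted from the separated molecules. For this saddle point the calculation gives a barrier of 10.4 kcal/mol in electronic energy above the separated molecules at ωB97M-V/def2-TZVP//B3LYP-D3(BJ)/def2-SVP in the gas phase.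

The same saddle point also carries a barrier of 16.7 kcal/mol in electronic energy above the complex of the two partners at ωB97M-V/def2-TZVP//B3LYP-D3(BJ)/def2-SVP in the gas phase. The gap between the two zeros is a quantity in its own right. Counted from the complex of the two partners the barrier in electronic energy at B3LYP-D3(BJ)/def2-SVP in the gas phase is 8.2 kcal/mol higher than counted from the separated molecules. Keep basis-set superposition in mind: with a double-zeta basis, partners that sit close use each other's basis functions, so the complex and the saddle point both come out a few kcal/mol too low relative to the separated molecules.

The second thing that varies here is the method, with the structures held fixed. On the geometries optimised at B3LYP-D3(BJ)/def2-SVP, the saddle point's and those of the minima on both sides, the barrier in electronic energy above the separated molecules in the gas phase comes to 5.4 kcal/mol at B3LYP-D3(BJ)/def2-SVP, 11.6 kcal/mol at M06-2X/def2-TZVP, 5.0 kcal/mol at PBE0-D3(BJ)/def2-SVP and 10.4 kcal/mol at ωB97M-V/def2-TZVP. Two shifts can be read against the level of the geometries themselves. Going from B3LYP-D3(BJ)/def2-SVP to M06-2X/def2-TZVP//B3LYP-D3(BJ)/def2-SVP, in electronic energy in the gas phase, raises the barrier, counted from the separated molecules, by 6.1 kcal/mol. In the same way, going from B3LYP-D3(BJ)/def2-SVP to PBE0-D3(BJ)/def2-SVP//B3LYP-D3(BJ)/def2-SVP, in electronic energy in the gas phase, moves the barrier, counted from the separated molecules, by 0.5 kcal/mol, which counts as about the same.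

The end of the path remains. The step has a reaction energy in electronic energy between the minima at the two ends of the path at B3LYP-D3(BJ)/def2-SVP in the gas phase that comes to -31.2 kcal/mol. It also has a reaction energy in electronic energy between the minima at the two ends of the path at ωB97M-V/def2-TZVP//B3LYP-D3(BJ)/def2-SVP in the gas phase that comes to -40.3 kcal/mol.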